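`Fc1cccc[c:5]1[C:8](=[O:6])[N-:1][Cl:9]`

How does the barrier of this rearrangement respond when the group on C8 changes from 2-fluorophenyl to 4-(trifluoromethyl)phenyl?

Let us begin with the drawings. The 2-fluorophenyl member runs `Fc1cccc[c:5]1[C:8](=[O:6])[N-:1][Cl:9]>>Fc1cccc[c:5]1[N:1]=[C:8]=[O:6].[Cl-:9]`. On the left, C8 carries the carbonyl oxygen O6, the nitrogen N1 and the ring through C5, while N1 bears the formal negative charge and the chlorine Cl9. On the right, the ring sits on N1, and Cl9 has left as chloride. Reading across, C5-N1 forms, C5-C8 breaks and N1-Cl9 breaks, all in the same step, and C8-N1 rises to a double bond.

The partner in the comparison is `FC(F)(F)c1cc[c:5]([C:8](=[O:6])[N-:1][Cl:9])cc1`. Its ring carries the trifluoromethyl group in place of the fluorine. The change is made on the ring that moves, and C5 is the ring atom that gains one bond and loses another. The fluorine stands on the ring carbon next to C5, whereas the trifluoromethyl group stands at the opposite end of the ring from C5.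

What would one expect from these structures alone? The forecaster pictured C5 passing through a bridged arrangement between C8 and N1. It reasoned that C5 would carry a share of positive charge there, and that the barrier would depend on how well the ring tolerates losing electron density at C5. It argued that the para trifluoromethyl group would drain density from that very position with no compensating donation. The forecaster reasoned that the ortho fluorine would pull inductively but also donate a lone pair toward C5, and that the two effects would largely cancel. The forecaster expected the 2-fluorophenyl member to have the lower barrier, and it thought that substituent effects on this migration would be real but not dramatic.

What follows is electronic energy at ωB97M-V/def2-TZVP on geometries from B3LYP-D3(BJ)/ma-def2-SVP (with p functions on hydrogen) in a conductor-like polarizable continuum model of water wherever nothing else is named, with each barrier counted from the reactant at its lowest located minimum; the geometries were optimised in that medium too. As to the order of the two members, the blind forecast that the 2-fluorophenyl member would have the lower barrier holds: the barrier in electronic energy above the reactant at its lowest located minimum at ωB97M-V/def2-TZVP//B3LYP-D3(BJ)/ma-def2-SVP (with p functions on hydrogen) in a conductor-like polarizable continuum model of water for the 2-fluorophenyl member, 21.5 kcal/mol, is lower than that for the 4-(trifluoromethyl)phenyl member, 23.6 kcal/mol. The blind forecast of 1.5 kcal/mol for the gap by which the 2-fluorophenyl member would lie below the other, both barriers taken in electronic energy above the reactant at its lowest located minimum at ωB97M-V/def2-TZVP//B3LYP-D3(BJ)/ma-def2-SVP (with p functions on hydrogen) in a conductor-like polarizable continuum model of water, came out 0.6 kcal/mol too small, which counts as a hit. Read from one member to the other, the barrier in electronic energy above the reactant at its lowest located minimum at ωB97M-V/def2-TZVP//B3LYP-D3(BJ)/ma-def2-SVP (with p functions on hydrogen) in a conductor-like polarizable continuum model of water of the 2-fluorophenyl member lies 2.1 kcal/mol below that of the 4-(trifluoromethyl)phenyl member.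

Now step inside each transition state. Bond orders are Wiberg bond orders in the IAO basis, at B3LYP-D3(BJ)/ma-def2-SVP (with p functions on hydrogen). The change was made on the ring. The bond to ask about now is C5-C8, which ties the ring to C8. In the calculation, C5-C8 has made 26% of its change in bond order at the transition state of the 2-fluorophenyl member, and C5-C8 has made 31% of its change in bond order at the transition state of the 4-(trifluoromethyl)phenyl member.

Then come C5-N1 and N1-Cl9, along with the overall progress and the evenness of the change. The two members are about the same in the mean share of their change in bond order that the three forming and breaking bonds have made, the share of its change in bond order that C5-N1 has made, the share of its change in bond order that N1-Cl9 has made and the synchronicity, all at the transition state.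

Each member also has its own internal ranking of the three bonds. N1-Cl9 is further along than C5-N1 at the transition state of the 2-fluorophenyl member, and N1-Cl9 is further along than C5-C8 at the transition state of the 2-fluorophenyl member. N1-Cl9 is further along than C5-N1 at the transition state of the 4-(trifluoromethyl)phenyl member, and at the transition state of the 4-(trifluoromethyl)phenyl member, N1-Cl9 is further along than C5-C8. C5-C8 and C5-N1 are about equally far along at the transition state of the 4-(trifluoromethyl)phenyl member.

On the place of the saddle point along the path, the transition state is central in both members. As for where the step ends, the reaction energy in electronic energy between the separate, relaxed molecules of the two sides at ωB97M-V/def2-TZVP//B3LYP-D3(BJ)/ma-def2-SVP (with p functions on hydrogen) in a conductor-like polarizable continuum model of water for the 4-(trifluoromethyl)phenyl member, -34.6 kcal/mol, and that for the 2-fluorophenyl member, -35.5 kcal/mol, are about the same. For the method that supplied the geometries, the barrier in electronic energy above the reactant at its lowest located minimum at B3LYP-D3(BJ)/ma-def2-SVP (with p functions on hydrogen) in a conductor-like polarizable continuum model of water for the 4-(trifluoromethyl)phenyl member, 16.1 kcal/mol, is higher than that for the 2-fluorophenyl member, 14.2 kcal/mol.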